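`c1cnc2nc(-c3cn[cH:2][c:3]([NH:9][C:6](=[O:4])[c:7]4[o:1]cc[cH:5]4)c3)oc2c1`

Look first at C6-N9, the bond between the carbonyl carbon and the amide nitrogen of this molecule: `c1cnc2nc(-c3cn[cH:2][c:3]([NH:9][C:6](=[O:4])[c:7]4[o:1]cc[cH:5]4)c3)oc2c1` C6 bears O4 and the furan ring at C7, while N9 bears H9 and the pyridine ring at C3. What kind of motion is this? No bond forms or breaks: this is a rotation about the carbon-nitrogen bond of an N-aryl amide. Which groups move? C3 and H9 trade places: C3 is on the side of O4 in the starting form, H9 in the final form. The source of geometries and energies is the neural network potential OrbMol v2.

The forecaster took the starting form for the ordinary trans amide, with H9 leaning toward O1, the ring hydrogen beside C3 touching O4, and the pyridine ring staying nearly coplanar with the amide. In the final form the forecaster saw H9 beside O4 and the pyridine ring pushed against the furan ring, and reasoned that the rings had to twist, giving up conjugation and those contacts, taking on steric strain and aligning the carbonyl and furan dipoles less well. That made the end clearly uphill, by more than in a simple anilide. The barrier, the forecaster thought, came from breaking the overlap between the nitrogen lone pair and the carbonyl. It looked lower than in an aliphatic amide, as the electron-poor pyridine ring competed for the lone pair, the furan ring donated into the carbonyl, and the isolated molecule had nothing around it to stabilise the polar planar form. The twisted saddle also seemed to keep some delocalisation from nitrogen into the aryl ring. At the saddle, C6-N9 was expected to lose its partial double-bond character and stretch toward a single bond.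

How tall is the climb? The zero is the first minimum, the scale gas-phase electronic energy, save where noted. The calculation finds a 15.8 kcal/mol barrier in electronic energy. Only one starting conformer was followed. The guess for the barrier in electronic energy, 15.0 kcal/mol, lay 0.8 kcal/mol too low. Add thermal terms and you have a free energy barrier of 15.5 kcal/mol at 298 K (low modes after Grimme). Only one of the two ways over the top was computed.

And the far side? Counted from the start, the final form is 4.4 kcal/mol higher in electronic energy. For end minus start in electronic energy the guess was 4.5 kcal/mol, 0.1 kcal/mol too high. In free energy at 298 K, end minus start is 4.6 kcal/mol. You then face a barrier of 11.4 kcal/mol in electronic energy for the way back.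

What does the axis do? In the starting form C6-N9 is 1.37 Å, at the top of the barrier 1.44 Å, in the final form 1.38 Å. For the axis at the saddle point the guess was 1.43 Å, 0.01 Å too short. In the starting form C6-C7 is 1.48 Å, at the top of the barrier 1.46 Å, in the final form 1.48 Å. What about the nitrogen? At the top of the barrier the total of the bond angles around N9 comes to about 340°; it is 360° in the starting form and 358° in the final form. At the top of the barrier both groups on N9 lean toward O4, one on each face of the carbonyl plane. In the starting form the torsion O4-C6-N9-H9 is about 180°, at the top of the barrier 69°, in the final form about 5°. The torsion angle O4-C6-N9-C3 reads -63° at the top of the barrier, against about 0° in the starting form and about -155° in the final form. What becomes of the contact to the furan ring? H9···O1 goes from 2.2 Å in the starting form to 3.3 Å at the top of the barrier and to 3.8 Å in the final form. Do the rings take part? A turn about N9-C3 comes with the motion. At the top of the barrier the tilt about N9-C3, counted from flat, comes to about 30°; it is about 0° in the starting form and about 35° in the final form. The departure from flat about C6-C7 reads about 0° at the top of the barrier, against about 0° in the starting form and about 20° in the final form. The potential was trained to reproduce ωB97M-V/def2-TZVPD results.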